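`C1CC([CH2:1]/[CH:8]=[CH:7]\[CH:9]=[CH:2]/[CH:10]=[CH2:4])C1>>C1CC(/[CH:1]=[CH:8]/[CH:7]=[CH:9]\[CH:2]=[CH:10]/[CH3:4])C1`

`C1COC([CH2:1]/[CH:8]=[CH:7]\[CH:9]=[CH:2]/[CH:10]=[CH2:4])O1>>C1COC(/[CH:1]=[CH:8]/[CH:7]=[CH:9]\[CH:2]=[CH:10]/[CH3:4])O1`

As drawn, from left to right, either reaction is a [1,7]-sigmatropic hydrogen shift.

The single change between the two structures is the group on C1: the cyclobutyl member carries a four-membered ring of carbon atoms there, bound through one ring carbon, and the 1,3-dioxolan-2-yl member carries a five-membered ring of three carbons and two oxygens, bound through the carbon between the two oxygens. The rest of the drawing is common to both. Each reactant is an open chain of seven carbons, C1, C8, C7, C9, C2, C10 and C4, with three conjugated double bonds: C8-C7, C9-C2 and C10-C4. C1 is a methylene carbon bearing H1, and C4 is the methylene carbon at the far end of the chain. In each reaction H1-C1 breaks and H1-C4 forms, and H1 passes from one end of the chain to the other. C1-C8, C7-C9 and C2-C10 each rise to a double bond; C8-C7, C9-C2 and C10-C4 each drop to a single bond. The varied group stands directly on C1, an atom that gives up its bond to H1. Each product is again a conjugated triene, with a methyl group at C4 and the varied group on the doubly bonded carbon C1.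

All barriers here come from one level, B3LYP-D3(BJ)/def2-SVP, in the gas phase; the zero of both barriers is the reactant at its lowest located minimum; no lower barrier is named where the two lie within 1.0 kcal/mol; each structure is optimised at B3LYP-D3(BJ)/def2-SVP, and the harmonic frequencies are computed on it at the same level; a free energy here means 298.15 K and an ideal gas at 1 atm for every molecule.

In electronic energy the barrier is 20.7 kcal/mol for the cyclobutyl member and 22.8 kcal/mol for the 1,3-dioxolan-2-yl member: the two lie 2.1 kcal/mol apart, and the cyclobutyl member has the lower barrier.

In free energy the calculation gives 19.9 kcal/mol for the cyclobutyl member and 21.2 kcal/mol for the 1,3-dioxolan-2-yl member: the two lie 1.3 kcal/mol apart, and the cyclobutyl member has the lower barrier.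

From electronic energy to free energy the cyclobutyl member's barrier moves by -0.8 kcal/mol and the 1,3-dioxolan-2-yl member's by -1.6 kcal/mol; the gap between the two, counted as the 1,3-dioxolan-2-yl member's barrier less the cyclobutyl member's, changes from +2.1 kcal/mol to +1.3 kcal/mol, by 0.8 kcal/mol.

With 164 pairs of 66 reactions of this class counted, barriers move by 0.7 kcal/mol in the median, gaps by 0.3 kcal/mol, each taken without its sign; in eight of ten pairs the gap moves by 0.7 kcal/mol at most; the order that is called in electronic energy, in 102 pairs, stands in free energy in 79, is turned round in none and is too close to call in 23; this pair is one of those counted.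

If a further pair of this class is in question, the estimate of the gap in free energy is the gap in electronic energy, to within 0.7 kcal/mol in eight cases of ten; a barrier by itself moves by 0.7 kcal/mol in the median, at least twice as far as a gap (0.3 kcal/mol); none of these numbers says how accurate the harmonic treatment is.

Here the gap moves by 0.8 kcal/mol, which is beyond the allowance of 0.7 kcal/mol; the pair's order holds: the cyclobutyl member has the lower barrier in electronic energy and in free energy.

How often such an estimate holds was counted on some computed cases of the class; for further cases it may hold less often.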